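On the carbon end of `FC(F)(F)[C:9]#[N+:4][O-:7]`, C9, sits a trifluoromethyl group, and that is the one substituent this small molecule carries. C9 is triple-bonded to N4, which has a formal positive charge, and N4 carries O7, which has a formal negative charge. The chain of carbon, nitrogen and oxygen has no hydrogen on it.

The partner, `COC(=O)[C:5](Cl)=[CH2:3]`, is a methyl ester of an acrylic acid, and the two ends of its carbon-carbon double bond look quite different. C5 carries a chlorine atom and the methyl ester group, attached through the carbonyl carbon. C3 is a plain methylene end with two hydrogens and no other group. The carbonyl and the methoxy part of the ester are the same on both sides of the reaction.

The two molecules join end to end. C9-C5 forms and O7-C3 forms, so the carbon end of the chain goes to the substituted carbon and the oxygen end goes to the methylene. In the same step, C5-C3 drops to a single bond, and C9-N4 goes from a drawn triple bond to a drawn double bond. The formal charges on N4 and O7 are gone in the drawn product, and every atom of both molecules is still there.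

That product is `COC(=O)[C@:5]1(Cl)[C:9](C(F)(F)F)=[N:4][O:7][CH2:3]1`. It holds a ring of five atoms: three carbons, one nitrogen and one oxygen. The trifluoromethyl group stays on C9, which is now a ring carbon. The chlorine and the ester both stay on C5, the ring carbon next to C9, and this carbon is drawn as a stereocentre. C3 keeps its two hydrogens and sits in the ring between C5 and O7.

A card of this reaction's class is counted over 48 reactions that we have computed ourselves, each with a path that joins its two ends; each is, as drawn, a 1,3-dipolar cycloaddition of a nitrile oxide to an alkene; all of them are computed here along the path that bonds the substituted carbon of the alkene to the carbon end of the dipole, pair a nitrile oxide with a 1,1-disubstituted alkene, and vary in the group on the nitrile oxide's carbon and in the group on the acrylate carbon that bears the ester. The level is ωB97M-V/def2-TZVP//B3LYP-D3(BJ)/def2-SVP in the gas phase, the energies are electronic, and a barrier counts from the separated molecules. The card's barriers have a median of 11.9 kcal/mol; eight of ten lie between 9.2 kcal/mol and 14.7 kcal/mol. As an estimate for a member left out, the median of the others has a mean absolute error of 1.8 kcal/mol; for 58% of the members it lies within two kcal/mol. Made without this reaction, the estimate is 11.8 kcal/mol. Its calculated barrier is 13.1 kcal/mol. This barrier lies inside the span in which eight of ten of the card's barriers lie. At 1.3 kcal/mol too low, the estimate's miss is about as large as the card's mean error of 1.8 kcal/mol. At the saddle point, for C9-C5 the card's middle eight tenths run from 2.20 Å to 2.29 Å, the card's estimate is 2.24 Å, the calculated length 2.24 Å; for O7-C3 the card's middle eight tenths run from 2.11 Å to 2.25 Å, the card's estimate is 2.20 Å, the calculated length 2.21 Å. As judged by how far its bonds have changed, the saddle point is early.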